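`[H]/N=C(N)\[C:4](O)=[CH:5]/[C:7](=[O:1])[OH:8]`

Four atoms make up the ring in which the bonds change at the saddle point: C4, C5, C7 and O8. The hydroxyl oxygen O8 belongs to the acid group on C7 in the reactant `[H]/N=C(N)\[C:4](O)=[CH:5]/[C:7](=[O:1])[OH:8]`, and it ends on C4 in the product `[H]/N=C(/N)[C:4](O)([OH:8])[CH:5]=[C:7]=[O:1]`.

What has to happen inside that ring? C7-O8 breaks and C4-O8 forms, so the hydroxyl group moves across C5 from one carbon to the other. C4-C5, drawn double in the reactant, drops to a single bond. C7-C5, drawn single, rises to a double bond. C4 then bears two hydroxyl groups, and C5, C7 and O1 stand in a row of two double bonds.

At which level were the structures found? The saddle point and the minima on both sides of it were optimised at B3LYP-D3(BJ)/def2-SVP in the gas phase, and each other level named below is a single point on those structures. One convention is needed from here on: unless something else is named, an energy here is an electronic energy at B3LYP-D3(BJ)/def2-SVP in the gas phase, and a barrier is counted from the minimum at the reactant end of the path.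

Three questions are open. What does the dispersion term do to the barrier of this step? What does each of the two levels with another functional and another basis set do to it? And how high is the barrier at each of the four levels?

The dispersion term comes up to begin with, and the calculation gives a plain reply: at B3LYP-D3(BJ)/def2-SVP, in electronic energy, the D3(BJ) dispersion term moves the barrier, counted from the minimum at the reactant end of the path, by 0.5 kcal/mol, which counts as about the same.

Next comes the change to a level of a different name on the same structures. According to the calculation, set against B3LYP-D3(BJ)/def2-SVP, M06-2X/def2-TZVP//B3LYP-D3(BJ)/def2-SVP raises the barrier, counted from the minimum at the reactant end of the path, by 3.0 kcal/mol, both in electronic energy in the gas phase.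

The remaining level is treated in the same way. Here the calculation finds that, set against B3LYP-D3(BJ)/def2-SVP, ωB97M-V/def2-TZVP//B3LYP-D3(BJ)/def2-SVP moves the barrier, counted from the minimum at the reactant end of the path, by 0.8 kcal/mol, which counts as about the same, both in electronic energy in the gas phase.

How high, then, is the climb to the four-membered ring of the saddle point at each level? The calculation finds that, keeping the structures of the saddle point and of the minima on both sides as B3LYP-D3(BJ)/def2-SVP gave them, the barrier in electronic energy above the minimum at the reactant end of the path in the gas phase is 54.7 kcal/mol at B3LYP-D3(BJ)/def2-SVP, 55.3 kcal/mol at B3LYP/def2-SVP, 57.7 kcal/mol at M06-2X/def2-TZVP and 53.9 kcal/mol at ωB97M-V/def2-TZVP.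

What separates the two ends of the path in energy? For the geometry's own level the calculation gives a 22.5 kcal/mol reaction energy in electronic energy between the minima at the two ends of the path at B3LYP-D3(BJ)/def2-SVP in the gas phase. Leaving out the dispersion term, it gives a 23.0 kcal/mol reaction energy in electronic energy between the minima at the two ends of the path at B3LYP/def2-SVP//B3LYP-D3(BJ)/def2-SVP in the gas phase. The next level yields a 17.7 kcal/mol reaction energy in electronic energy between the minima at the two ends of the path at M06-2X/def2-TZVP//B3LYP-D3(BJ)/def2-SVP in the gas phase. From the remaining level comes an 18.1 kcal/mol reaction energy in electronic energy between the minima at the two ends of the path at ωB97M-V/def2-TZVP//B3LYP-D3(BJ)/def2-SVP in the gas phase.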